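Which bonds have to be made and broken in `Cl[C:2]1=[CH:8]CC[CH:4]=[CH:6]1.[CH2:5]=[O:9]>>Cl[C:2]1=[CH:6][C@H:4]2CC[C@@H:8]1[CH2:5][O:9]2`?

The step drawn here, read from left to right, is a hetero-Diels-Alder reaction of a diene with a heterodienophile.

Which bonds are new? The new bonds on the product side are C8-C5 and C4-O9.

What is gone? No pair of bonded atoms comes apart. C5-O9 drops to a single bond, C8-C2 drops to a single bond, and C6-C4 drops to a single bond, while C2-C6 rises to a double bond.

Which molecules are these? The left side holds a chlorocyclohexadiene, a six-membered carbon ring, beside formaldehyde. The right side holds one bicyclic ether, in which C4 and C8 are linked by three bridges of two atoms each.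

What sits at the reacting atoms? C8 and C4 each carry one hydrogen and one ring methylene group. C5 carries two hydrogens. The chlorine stands on C2, an inner carbon of the diene, and C6 carries one hydrogen.

A reaction energy is the difference between the separate, relaxed molecules of the two sides; the two levels differ in how the energy is computed, not in the structures: the geometries are those of B3LYP-D3(BJ)/def2-SVP; electronic energies in the gas phase are used throughout. At B3LYP/def2-SVP this step's reaction energy is -18.5 kcal/mol; at B3LYP-D3(BJ)/def2-SVP it is -24.0 kcal/mol: a shift of -5.5 kcal/mol. Over 648 counted steps of this class, the shift has a median of -6.7 kcal/mol, eight of ten from -8.3 kcal/mol to -5.1 kcal/mol; among those counted, this step lies inside that span. Given a further step of the class, the class's rule gives that step's reaction energy at B3LYP-D3(BJ)/def2-SVP as the one at B3LYP/def2-SVP less 6.7 kcal/mol, usually to within 1.6 kcal/mol, that span's farthest reach from its median; the margin tells how well the one level can stand in for the other in this class, not how accurate either is. Applied to this step, the rule turns -18.5 kcal/mol into -25.2 kcal/mol (less 6.7 kcal/mol); the calculation at B3LYP-D3(BJ)/def2-SVP has -24.0 kcal/mol, 1.2 kcal/mol away, inside the margin.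

How often such an estimate holds was counted on some computed cases of the class; for further cases it may hold less often.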